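`CC[C:1]#[N+:9][O-:7].CO[C:8]#[CH:6]>>CC[c:1]1[n:9][o:7][c:8](OC)[cH:6]1`

`CC[C:1]#[N+:9][O-:7].FC(F)(F)[C:8]#[CH:6]>>CC[c:1]1[n:9][o:7][c:8](C(F)(F)F)[cH:6]1`

As drawn, from left to right, either reaction is a 1,3-dipolar cycloaddition of a nitrile oxide to an alkyne.

One change separates the two structures: the group on C8 of the alkyne, methoxy in the methoxy member and trifluoromethyl in the trifluoromethyl member. Everything else is common to both. The partner on the left is propanenitrile oxide: an ethyl group on C1, C1 triple-bonded to N9, and N9 singly bonded to O7. N9 carries the formal positive charge, O7 the formal negative one. The alkyne is methoxyethyne in the methoxy member and trifluoropropyne in the trifluoromethyl member. C6 is its terminal carbon, with one hydrogen, and C8 is its inner carbon. Two bonds form in each reaction: C1-C6 joins the two carbons, and O7-C8 joins the oxygen to the inner alkyne carbon. No bond breaks as drawn. C1-N9 and C6-C8 are triple on the left and double in a Kekulé drawing of the ring on the right. The changed group sits directly on C8, an atom that gains a bond. The methoxy group is attached through its oxygen, the trifluoromethyl group through its carbon, which holds three fluorines. Each product is an isoxazole, a five-membered ring running C1, N9, O7, C8, C6, with ethyl on C1 and hydrogen on C6.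

Each structure is the one optimised at B3LYP-D3(BJ)/def2-SVP, whatever the level of its energy; two barriers that lie 1.0 kcal/mol or less apart count as too close to call; the numbers compared are electronic energies in the gas phase; the two barriers have the same kind of zero: the separated molecules.

At M06-2X/def2-TZVP, the methoxy member has a barrier of 15.7 kcal/mol and the trifluoromethyl member one of 15.1 kcal/mol, a gap of 0.6 kcal/mol: too close to call.

For the methoxy member the barrier at ωB97M-V/def2-TZVP is 13.6 kcal/mol, for the trifluoromethyl member it is 12.4 kcal/mol: the trifluoromethyl member has the lower barrier, by 1.2 kcal/mol.

Between M06-2X/def2-TZVP and ωB97M-V/def2-TZVP the two barriers move by -2.1 kcal/mol (the methoxy member) and -2.7 kcal/mol (the trifluoromethyl member); the gap between the two, counted as the trifluoromethyl member's barrier less the methoxy member's, changes from -0.6 kcal/mol to -1.2 kcal/mol, by 0.6 kcal/mol.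

Taking the counted pairs of the class together, 245 pairs of 172 reactions, the sizes of the moves have these medians: 3.1 kcal/mol for a barrier, 0.2 kcal/mol for a gap; for eight of ten gaps the move is 0.5 kcal/mol or less; where the gap is called at M06-2X/def2-TZVP, in 122 pairs, the order holds at ωB97M-V/def2-TZVP in 112, turns in none and is too close to call in 10; the class's count takes in this pair too.

Should a further pair of this class come up, take the gap at M06-2X/def2-TZVP as the estimate of the gap at ωB97M-V/def2-TZVP, usually to within 0.5 kcal/mol; the barriers themselves move at least twice as far: 3.1 kcal/mol in the median against 0.2 kcal/mol; these numbers are on the change of level alone, not on how true either level is.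

For this pair the gap's move is 0.6 kcal/mol: beyond the 0.5 kcal/mol that covers eight cases of ten; and an order that cannot be called at M06-2X/def2-TZVP is called at ωB97M-V/def2-TZVP: the lower barrier is the trifluoromethyl member's.

How often such an estimate holds was counted on some computed cases of the class; for further cases it may hold less often.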